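How far apart do two calculations put the barrier of this step, and what should I allow on a next step of its kind?

Start from the groups on and next to the reacting atoms in `COC(=O)[c:2]1c(=O)o[cH:9][cH:6][cH:7]1.C/[CH:3]=[CH:8]/Br>>COC(=O)[C@:2]12C(=O)O[C@H:9]([CH:6]=[CH:7]1)[C@@H:3](C)[C@@H:8]2Br`. The step drawn here, read from left to right, is a Diels-Alder reaction of a 2-pyrone with an alkene.

In the pyrone, a six-membered ring, C2 carries the methyl ester group and is bonded to the ring carbonyl carbon. C9 sits at the other end of the carbon stretch C2, C7, C6, C9; it carries a hydrogen and is bonded to the ring oxygen. C7 and C6 each carry a hydrogen, and the drawing places the double bonds between C2 and C7 and between C6 and C9. In the alkene, C3 carries the methyl group and a hydrogen, and C8 carries the bromine and a hydrogen, with methyl and bromine drawn on opposite sides of the double bond.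

Two bonds form: C2-C8 joins the ester-bearing carbon to the bromine-bearing carbon, and C9-C3 joins the carbon beside the ring oxygen to the methyl-bearing carbon. C8-C3 drops to a single bond. C2-C7 and C6-C9 each drop to a single bond, and C7-C6 rises to a double bond. The product has a new six-membered carbon ring, bridged across C2 and C9 by the carbonyl carbon and the ring oxygen. C2 now bears four carbon neighbours.

The geometries come from B3LYP-D3(BJ)/def2-SVP; the barriers, electronic energies in the gas phase, count from the separated molecules. This step's barrier is 20.4 kcal/mol at M06-2X/def2-TZVP and 20.1 kcal/mol at ωB97M-V/def2-TZVP: it moves by -0.3 kcal/mol. Of its class 180 steps are computed alike: for them that move has a median of +0.1 kcal/mol, and eight of ten lie between -0.3 kcal/mol and +0.4 kcal/mol: this step lies at the lower edge of that span. In the median the class hardly moves, by +0.1 kcal/mol: what matters is the allowance; what carries over to a next step computed alike is the barrier at M06-2X/def2-TZVP plus the class's median, with an allowance of 0.4 kcal/mol, as an estimate of the barrier at ωB97M-V/def2-TZVP: eight of ten or more of the counted steps lay inside. Left as it stands, this step's 20.4 kcal/mol at M06-2X/def2-TZVP lies 0.3 kcal/mol from its barrier at ωB97M-V/def2-TZVP; adding the median gives 20.5 kcal/mol and leaves 0.4 kcal/mol: within the allowance; here the barrier at M06-2X/def2-TZVP taken as it is lies nearer than the sum. The 180 steps counted include this step.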